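`Br[C:5]#[N+:2][O-:9].Clc1ccc([CH:4]=[CH2:7])cc1`

What happens to the barrier of this cycloaddition when the group on C4 is changed from 4-chlorophenyl to methylthio?

Start with what the drawings show. The partner that stays the same in both reactions is `[O-:9][N+:2]#[C:5]Br`. In it, O9 is bonded to N2, N2 is bonded to C5, and C5 carries the bromine. The alkene is `[CH2:7]=[CH:4]c1ccc(Cl)cc1` in one member and `[CH2:7]=[CH:4]SC` in the other. In each alkene, C4 is the carbon that carries the group, and C7 is a methylene end. The 4-chlorophenyl group is joined to C4 through a ring carbon, whereas the methylthio group is joined to C4 through sulfur. Two bonds form in each member, C5-C4 and O9-C7, and they close a ring of five atoms. C4-C7 drops to a single bond, and C5-N2 drops to a double bond. The one change therefore sits directly on an atom that gains a bond, and C7 is its neighbour.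

What would one expect from these structures alone? The forecaster reasoned that electron-donating groups on the alkene would lower the barrier. It thought the methylthio group would be a strong donor through the sulfur lone pair. It thought the 4-chlorophenyl group would be a weaker donor, since the para chlorine would withdraw electrons. The forecaster judged that conjugation would still activate the aryl member, so that the difference in donor strength should be real but limited. It expected the methylthio member to have the lower barrier, by a gap of moderate size.

The level is ωB97M-V/def2-TZVP//B3LYP-D3(BJ)/def2-SVP in the gas phase and the energies are given in electronic energy, unless something else is named; a barrier is counted from the separated molecules. On the order of the two members, the blind forecast that the methylthio member would have the lower barrier does not hold: the barrier in electronic energy above the separated molecules at ωB97M-V/def2-TZVP//B3LYP-D3(BJ)/def2-SVP in the gas phase for the 4-chlorophenyl member, 9.6 kcal/mol, is lower than that for the methylthio member, 13.2 kcal/mol. The blind forecast of 2.5 kcal/mol for the gap by which the methylthio member would lie below the other, both barriers taken in electronic energy above the separated molecules at ωB97M-V/def2-TZVP//B3LYP-D3(BJ)/def2-SVP in the gas phase, came out 6.1 kcal/mol too large. With the swap on C4, the barrier in electronic energy above the separated molecules at ωB97M-V/def2-TZVP//B3LYP-D3(BJ)/def2-SVP in the gas phase of the 4-chlorophenyl member lies 3.6 kcal/mol below that of the methylthio member.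

Now take each transition state in turn, beginning at C4, the atom that carries the changed group. Bond orders are Wiberg bond orders in the IAO basis and charges are IAO charges, at B3LYP-D3(BJ)/def2-SVP. At that atom, the charge on C4 at the transition state of the methylthio member, -0.25 e, is more negative than that at the transition state of the 4-chlorophenyl member, -0.14 e. The other alkene carbon is the methylene end that meets O9, and there the charge on C7 at the transition state of the 4-chlorophenyl member, -0.24 e, is more positive than that at the transition state of the methylthio member, -0.27 e.

As for the two new bonds, C5-C4 and O9-C7 are about equally far along at the transition state of the 4-chlorophenyl member. Across the pair, the transition state is early in both members. For the remaining measures, the two members are about the same in the mean share of their change in bond order that the two forming bonds have made, the charge on C5, the charge on O9 and the synchronicity, all at the transition state.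

The step ends in the five-membered ring of the product, and the reaction energy in electronic energy between the separate, relaxed molecules of the two sides at ωB97M-V/def2-TZVP//B3LYP-D3(BJ)/def2-SVP in the gas phase for the methylthio member, -55.5 kcal/mol, and that for the 4-chlorophenyl member, -55.6 kcal/mol, are about the same. Last comes the method used for the geometries, and there the barrier in electronic energy above the separated molecules at B3LYP-D3(BJ)/def2-SVP in the gas phase for the methylthio member, 8.0 kcal/mol, is higher than that for the 4-chlorophenyl member, 5.2 kcal/mol.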